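`CC[C@:1]1(C=O)[CH2:7][C:5](=O)[O:8]1>>CC[C:1](C=O)=[O:8].O=[C:5]=[CH2:7]`

`CC[C@@:1]1(c2ccccc2OC)[CH2:7][C:5](=O)[O:8]1>>CC[C:1](c1ccccc1OC)=[O:8].O=[C:5]=[CH2:7]`

Each of the two reactions drawn here, read from left to right, is a [2+2] cycloreversion of a beta-lactone to a ketene and a carbonyl compound.

The formyl member and the 2-methoxyphenyl member start from the same ring: four atoms, C1, C7, C5 and O8, closed into a lactone. C7 is a methylene carbon joined to C1 and C5. C5 is the carbonyl carbon of the lactone, with its carbonyl oxygen outside the ring and a single bond to the ring oxygen O8. O8 closes the ring back to C1, which also carries an ethyl group in both members. The bond changes are common to both reactions. Two bonds of the ring break, C7-C1 and O8-C5. C7-C5 rises to a double bond, and C1-O8 rises to a double bond. The group that is changed stands directly on C1, an atom at one end of the breaking bond C7-C1. In the formyl member this fourth substituent of C1 is a formyl group, attached through its carbon. In the 2-methoxyphenyl member it is a benzene ring attached through one ring carbon, with a methoxy group on the neighbouring ring carbon. Each reaction gives two molecules. One is ketene, built from C5, C7 and the carbonyl oxygen, in both members. The other is a ketone with C1 as its carbonyl carbon and O8 as its oxygen. C1 there keeps the ethyl group and the changed group, which makes the product of the formyl member a keto aldehyde and that of the 2-methoxyphenyl member an aryl ketone.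

The energies at both levels rest on the geometries optimised at B3LYP-D3(BJ)/def2-SVP; the barriers are told in electronic energy, in the gas phase; the zero of both barriers is the reactant at its lowest located minimum; gaps of 1.0 kcal/mol or less are left uncalled.

The formyl member's barrier stands at 56.6 kcal/mol and the 2-methoxyphenyl member's at 54.7 kcal/mol at M06-2X/def2-TZVP, a gap of 1.9 kcal/mol with the 2-methoxyphenyl member as the lower.

At ωB97M-V/def2-TZVP the barrier is 57.2 kcal/mol for the formyl member and 56.2 kcal/mol for the 2-methoxyphenyl member; the gap, 1.0 kcal/mol, is too close to call.

The formyl member's barrier moves by +0.6 kcal/mol from M06-2X/def2-TZVP to ωB97M-V/def2-TZVP, the 2-methoxyphenyl member's by +1.5 kcal/mol; taken as the 2-methoxyphenyl member's barrier less the formyl member's, the gap is -1.9 kcal/mol at M06-2X/def2-TZVP and -1.0 kcal/mol at ωB97M-V/def2-TZVP, a move of 0.9 kcal/mol.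

Among 170 counted pairs that 138 reactions of the class form, the median size of a barrier's move is 0.6 kcal/mol, that of a gap's move 0.5 kcal/mol; 0.9 kcal/mol or less holds for eight of ten gaps; the order that is called at M06-2X/def2-TZVP, in 134 pairs, stands at ωB97M-V/def2-TZVP in 115, is turned round in none and is too close to call in 19; this pair is one of those counted.

With a further pair of the class in view, what the gap is at M06-2X/def2-TZVP serves as the estimate at ωB97M-V/def2-TZVP, and 0.9 kcal/mol is what eight of ten keep within; a single barrier moves further, though by less than twice as much: 0.6 kcal/mol in the median against 0.5 kcal/mol; these numbers are on the change of level alone, not on how true either level is.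

For this pair the gap's move is 0.9 kcal/mol: within the 0.9 kcal/mol of eight in ten; and the order that is called at M06-2X/def2-TZVP cannot be called at ωB97M-V/def2-TZVP.

How often such an estimate holds was counted on some computed cases of the class; for further cases it may hold less often.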